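I start with the ring of atoms in which the bonds change, and for that I need the drawing: `Clc1ccc([N:7]=[N+:3]=[N-:2])cc1.c1cc([C:5]#[CH:8])co1>>Clc1ccc(-[n:7]2[n:3][n:2][cH:8][c:5]2-c2ccoc2)cc1`. At the saddle point the reacting atoms form a ring of five: N7, N3, N2, C8 and C5. I walk round it. N7, N3 and N2 are the azide chain, and N7 carries the benzene ring with the chlorine opposite. C5 and C8 are the alkyne carbons. C5 carries the furan ring, and C8 carries its hydrogen. N7-C5 forms. N2-C8 forms. That makes two new bonds, and nothing leaves. The step drawn here, read from left to right, is a 1,3-dipolar cycloaddition of an azide to an alkyne.

Now the structures. I fix them once: the saddle point and the minima on both sides were optimised at B3LYP-D3(BJ)/def2-SVP, in gas phase. Every other level I use is a single point on those structures. So I hold the atoms still and change only the level. What happens to the barrier at B3LYP-D3(BJ)/6-31G(d)? What happens at M06-2X/6-31G(d)? In which direction, and by how much? And how high is the barrier at each?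

I fix my convention before any energy: unless something else is named, an energy here is an electronic energy at B3LYP-D3(BJ)/def2-SVP in the gas phase and a barrier is counted from the separated molecules.

I take the shifts ahead of the barriers. B3LYP-D3(BJ)/6-31G(d) comes up now. With B3LYP-D3(BJ)/def2-SVP as the reference, B3LYP-D3(BJ)/6-31G(d)//B3LYP-D3(BJ)/def2-SVP gives a barrier, counted from the separated molecules, that is 2.1 kcal/mol lower, in electronic energy in the gas phase. Next I take M06-2X/6-31G(d). With B3LYP-D3(BJ)/def2-SVP as the reference, M06-2X/6-31G(d)//B3LYP-D3(BJ)/def2-SVP gives a barrier, counted from the separated molecules, that is 4.6 kcal/mol higher, in electronic energy in the gas phase.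

Now the barriers themselves, in the same order, with the geometry's own level at the head. Keeping the structures of the saddle point and of the minima on both sides as B3LYP-D3(BJ)/def2-SVP gave them, the barrier in electronic energy above the separated molecules in the gas phase is 12.5 kcal/mol at B3LYP-D3(BJ)/def2-SVP, 10.4 kcal/mol at B3LYP-D3(BJ)/6-31G(d) and 17.1 kcal/mol at M06-2X/6-31G(d).

One question is left. What separates the product from the azide and the alkyne? I begin with the level of the geometry. The step as drawn has a reaction energy that comes to -69.7 kcal/mol in electronic energy between the separate, relaxed molecules of the two sides at B3LYP-D3(BJ)/def2-SVP in the gas phase. I move to the next single point. There the step has a reaction energy that comes to -72.3 kcal/mol in electronic energy between the separate, relaxed molecules of the two sides at B3LYP-D3(BJ)/6-31G(d)//B3LYP-D3(BJ)/def2-SVP in the gas phase. I finish with the remaining single point. The step has a reaction energy that comes to -75.3 kcal/mol in electronic energy between the separate, relaxed molecules of the two sides at M06-2X/6-31G(d)//B3LYP-D3(BJ)/def2-SVP in the gas phase. Outside that comparison, ωB97M-V/def2-TZVP, which benchmarks usually find more accurate, gives this step a barrier of 18.9 kcal/mol and a reaction energy of -71.0 kcal/mol on the same geometries.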